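The forecaster saw the structures, the bonds that change, the level and the medium. It saw no number of the calculation: no energy, no length, no bond order. I start from the same place. Here is the step as drawn: `FC(F)(F)[C:8]([O:2][C@@H:7](c1ccccn1)[CH:1]=[CH2:4])=[NH:9]>>FC(F)(F)[C:8](=[O:2])[NH:9][CH2:4]/[CH:1]=[CH:7]/c1ccccn1`. As drawn, from left to right, this step is a [3,3]-sigmatropic rearrangement of an allylic imidate to an amide (the Overman type).

I read the left side now. C8 carries the trifluoromethyl group. C8 has a double bond to N9, and N9 bears a hydrogen. C8 also has a single bond to O2. O2 is bonded to C7. C7 carries a hydrogen, the pyridine ring and C1. C1 has a double bond to C4, and C4 is a methylene end. I commit to that reading before moving on.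

The right side next. N9 is now bonded to C4, so N9-C4 is a new bond. O2-C7 is lost. One bond forms and one bond breaks. C8-O2 rises to a double bond, so C8 is now a carbonyl carbon. N9-C8 drops to a single bond. C1-C4 drops to a single bond. C7-C1 rises to a double bond, and the pyridine ring now stands on that alkene. The pyridine ring and the trifluoromethyl group keep all their bonds as drawn. I walk the atoms: O2, C8, N9, C4, C1, C7, and back to O2. That is a closed path of six atoms.

Three things stay open for a reader of structures: how high the barrier is, how long the two bonds are at the saddle point, and how the saddle point looks. Now the forecaster's reasoning. The forecaster reasoned that polarized bonds to the heteroatoms and the conjugating ring would ease the climb. It argued that the trifluoromethyl group should weaken the breaking carbon-oxygen bond. It expected the pyridine ring to stabilize positive character at C7. The forecaster guessed one barrier from this. It pictured both changing bonds as long at the saddle point. It guessed one length for each of them. The forecaster expected the gain of a carbonyl to make the step strongly downhill. It judged that the transition state should be central despite that.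

I set those guesses down and turn to the calculation. I need an energy now. Here the level is ωB97M-V/def2-TZVP//B3LYP-D3(BJ)/def2-SVP in the gas phase, energies are told in electronic energy and a barrier is measured from the reactant at its lowest located minimum, save where something else is named. The calculation puts the climb at a barrier of 33.5 kcal/mol at ωB97M-V/def2-TZVP//B3LYP-D3(BJ)/def2-SVP in the gas phase, in electronic energy, above the reactant at its lowest located minimum. The blind forecast of 26.0 kcal/mol for the barrier in electronic energy above the reactant at its lowest located minimum at ωB97M-V/def2-TZVP//B3LYP-D3(BJ)/def2-SVP in the gas phase was 7.5 kcal/mol too low. The whole step comes with a reaction energy of -19.9 kcal/mol at ωB97M-V/def2-TZVP//B3LYP-D3(BJ)/def2-SVP in the gas phase, in electronic energy, between the reactant and the product, each at its lowest located minimum.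

I move to the saddle point itself. It carries a single imaginary frequency of 308i cm-1. The reacting atoms there form a ring of six atoms in a chair. Which motion does that mode hold? N9-C4 makes up 54% of the stretching of the two forming and breaking bonds in the imaginary mode, and O2-C7 makes up 46% of the stretching of the two forming and breaking bonds in the imaginary mode.

I take the forming bond next. In the computed structures I find N9-C4 at 1.45 Å at the product end of the path and N9-C4 at 2.37 Å at the transition state. The forecast of 2.30 Å for N9-C4 was 0.07 Å too short, which counts as a hit.

Now the breaking bond. The computed path opens with O2-C7 at 1.45 Å at the reactant end of the path and passes through O2-C7 at 2.05 Å at the transition state. The forecast of 2.05 Å for O2-C7 was exactly right, which counts as a hit.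

How far has each bond come? Bond orders are Wiberg bond orders in the IAO basis and charges are IAO charges, at B3LYP-D3(BJ)/def2-SVP. At the saddle point I read a bond order of 0.22 for N9-C4 at the transition state and a bond order of 0.32 for O2-C7. The other bonds of the ring carry a bond order of 1.37 for C8-O2, a bond order of 1.34 for C7-C1 and a bond order of 1.59 for N9-C8. The remaining one is a bond order of 1.59 for C1-C4.

I check two atoms as well. For the oxygen I note O2 with a charge of -0.33 e at the reactant end of the path and then O2 with a charge of -0.46 e at the transition state. For the nitrogen I note N9 with a charge of -0.47 e at the reactant end of the path and then N9 with a charge of -0.45 e at the transition state.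

Now the course of the path. The path runs in one stage. Along the path O2-C7 changes before N9-C4. N9-C4 has covered 22% of the way to its product bond order at the transition state. O2-C7 has covered 64% of the way to its product bond order. The two forming and breaking bonds have made 43% of their change in bond order on average. The blind forecast that the transition state would be central holds: the saddle point is central.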